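Picture the forecaster's first thought on seeing the two molecules: the forecaster pictured a four-centre addition in which a hydrogen crosses over while two carbons join. Let me put the structures in front of you before we go on. The reaction is `C[N:6]=[C:3]=O.[H]/N=[CH:1]/C>>[H]/N=[C:1](/C)[C:3](=O)[NH:6]C`, and partner A is `[H]/N=[CH:1]/C`, which bears C1 and H1, and partner B is `C[N:6]=[C:3]=O`, which bears C3 and N6. Read the drawing with me. C3-C1 forms, N6-H1 forms, and C1-H1 breaks. The reacting atoms C1, H1, N6 and C3 make a ring of four atoms at the transition state.

What did the forecaster make of that? The forecaster reasoned that the hydrogen on the imine carbon is not acidic and that this carbon is not nucleophilic. It thought that the lone pair on the imine nitrogen could give no help, and it thought that the methyl group on C1 would donate only weakly. A hydrogen would have to cross a short edge of a small ring while two heavy atoms approach, and the forecaster expected poor orbital overlap there. The barrier should then lie above what cycloadditions or additions of acidic hydrogens ask for, the forecaster argued. On geometry, the forecaster pictured a compact transition state. The new carbon-carbon bond should be stretched yet clearly interacting, and the hydrogen should sit roughly midway between its old carbon and its new nitrogen. With the hydrogen midway, the forecaster concluded that the transition state would be central.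

Now to the calculation, and you start with geometry. How close have the two carbons come? The optimised saddle point has C3-C1 measuring 1.92 Å at the transition state, against C3-C1 measuring 1.53 Å at the product end of the path. On that distance, the blind forecast of 2.05 Å for C3-C1 at the transition state was 0.13 Å too long, which counts as a hit. Where is the hydrogen? You find N6-H1 measuring 1.39 Å and C1-H1 measuring 1.35 Å. The forecast of 1.35 Å for N6-H1 was 0.04 Å too short, which counts as a hit. What moves along the reaction coordinate? The saddle point carries a single imaginary frequency of 1755i cm-1, and in that motion C1-H1 makes up 57% of the stretching of the three forming and breaking bonds in the imaginary mode, while N6-H1 makes up 42% of the stretching of the three forming and breaking bonds in the imaginary mode.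

How high is the climb? A word on conventions comes before any energy: unless something else is named, an energy here is an electronic energy at M06-2X/def2-TZVP on geometries from B3LYP-D3(BJ)/def2-SVP in the gas phase, and a barrier is counted from the separated molecules. Take the cost apart, one partner at a time. Reshaping partner A takes 25.8 kcal/mol of electronic energy to distort partner A into its transition-state shape at B3LYP-D3(BJ)/def2-SVP in the gas phase. Reshaping partner B takes 34.1 kcal/mol of electronic energy to distort partner B into its transition-state shape at B3LYP-D3(BJ)/def2-SVP in the gas phase. The book-keeping closes: the 25.8 kcal/mol of electronic energy to distort partner A, the 34.1 kcal/mol of electronic energy to distort partner B and the electronic interaction energy of 1.6 kcal/mol between them add up to the barrier of 61.5 kcal/mol in electronic energy above the separated molecules at B3LYP-D3(BJ)/def2-SVP in the gas phase. Next to that stands a 66.0 kcal/mol barrier in electronic energy above the separated molecules at M06-2X/def2-TZVP//B3LYP-D3(BJ)/def2-SVP in the gas phase. For the height, then, the blind forecast of 44.0 kcal/mol for the barrier in electronic energy above the separated molecules at M06-2X/def2-TZVP//B3LYP-D3(BJ)/def2-SVP in the gas phase was 22.0 kcal/mol too low.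

One question is left: how far along do the bonds stand at the saddle point? You need a definition here: bond orders are Wiberg bond orders in the IAO basis and charges are IAO charges, at B3LYP-D3(BJ)/def2-SVP. Bond by bond, C3-C1 stands at 46% of its change in bond order at the transition state, N6-H1 stands at 36% of its change in bond order, and C1-H1 stands at 58% of its change in bond order. Over all of them, the three forming and breaking bonds have made 46% of their change in bond order on average. As for the place of the saddle point on the path, the blind forecast that the transition state would be central holds: the saddle point is central.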